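Groups at the reacting atoms, read off `FC(F)(F)[C:7](=[CH2:1])/[CH:5]=[CH:8]/CCC/[CH:9]=[CH:4]/C(F)(F)F>>FC(F)(F)[C:7]1=[CH:5][C@H:8]2CCC[C@@H:9]2[C@@H:4](C(F)(F)F)[CH2:1]1`: C4 carries a trifluoromethyl group and one hydrogen, C1 is a bare methylene end, and C7, right next to C1, carries the second trifluoromethyl group. C8 and C9 each carry one hydrogen and one end of a chain of three methylene groups, and that chain is what ties them to each other.

The step drawn here, read from left to right, is an intramolecular Diels-Alder reaction.

Left side: one open-chain molecule, no ring anywhere. C1, C7, C5 and C8 make up the diene, with double bonds at C1-C7 and C5-C8 and a single bond at C7-C5 between them. C4-C9 is a separate double bond, cut off from the diene by the methylene chain.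

Right side: a bicycle. One ring is six-membered and runs C1, C7, C5, C8, C9, C4 and back to C1. The other is five-membered, made of C8, C9 and the three methylene carbons, and the two rings share the C8-C9 bond.

New on the product side: C1-C4 forms and C8-C9 forms, both carbon-carbon single bonds. Gone are the three double bonds of the left side: C1-C7, C5-C8 and C4-C9 each drop to a single bond. C7-C5 rises to a double bond, the one double bond in the product ring.

Now the substituents on the right side. The trifluoromethyl group on C7 stands on that ring double bond, and C5, its other end, holds one hydrogen. The trifluoromethyl group on C4 stands on a saturated ring carbon between C1 and C9. C1 is a ring methylene between C4 and C7. C8, C9 and C4 are each drawn with a defined configuration.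

The comparison is of electronic energies in the gas phase; the geometries come from B3LYP-D3(BJ)/def2-SVP and stay the same at both levels; a reaction energy is the difference between the reactant and the product, each at its lowest located minimum.

For this step the calculation gives a reaction energy of -37.2 kcal/mol at M06-2X/def2-TZVP and of -40.4 kcal/mol at ωB97M-V/def2-TZVP: a shift of -3.2 kcal/mol.

Among the 360 steps counted for this class, shifts run from -4.0 kcal/mol to -2.5 kcal/mol in eight cases of ten, with a median of -3.2 kcal/mol; this step is among those counted and lies inside that span.

With a further step of this class in hand, the reaction energy at ωB97M-V/def2-TZVP is estimated as the one at M06-2X/def2-TZVP less 3.2 kcal/mol, give or take 0.8 kcal/mol, as far as that span reaches from the median; the margin tells how well the one level can stand in for the other in this class, not how accurate either is.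

Worked on this step, -37.2 kcal/mol less 3.2 kcal/mol makes -40.4 kcal/mol: the value at ωB97M-V/def2-TZVP, to the tenth.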